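Question: for the ring closure `CC(=O)[CH:9]=[N+:6]=[N-:1].CCO[C:2](C)=[CH2:7]>>CCO[C@@:2]1(C)[C@@H:9](C(C)=O)[N:6]=[N:1][CH2:7]1`, how high is the barrier, and what does that number turn into as the kind of energy is changed?

Start from the structures. In `CC(=O)[CH:9]=[N+:6]=[N-:1]` the carbon C9 carries one hydrogen and an acetyl group and is joined to N6, which bears the formal positive charge; the end nitrogen N1 bears the negative one. In `CCO[C:2](C)=[CH2:7]` the carbon C2 carries a methyl group and an ethoxy group, while C7 is a plain methylene end. The new bond C9-C2 forms at the carbon with both groups, and the new bond N1-C7 forms at the methylene end. C2-C7 drops to a single bond, and C9-N6 drops to a single bond. The product `CCO[C@]1(C)CN=N[C@@H]1C(C)=O` is a five-membered ring in which the acetyl group and the ethoxy group stand on neighbouring carbons. At the saddle point the reacting atoms form a ring of five atoms.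

What does it cost to reach that saddle point? A convention comes in here: unless something else is named, an energy here is an electronic energy at ωB97M-V/def2-TZVP on geometries from B3LYP-D3(BJ)/def2-SVP in the gas phase, and a barrier is counted from the separated molecules. By that convention the calculation finds a barrier in electronic energy above the separated molecules at ωB97M-V/def2-TZVP//B3LYP-D3(BJ)/def2-SVP in the gas phase that comes to 26.6 kcal/mol.

What does the vibrational ground level do to it? Here going from electronic energy to electronic energy with zero-point energy at B3LYP-D3(BJ)/def2-SVP in the gas phase raises the barrier, counted from the separated molecules, by 1.3 kcal/mol, which leaves a barrier in electronic energy with zero-point energy above the separated molecules at ωB97M-V/def2-TZVP//B3LYP-D3(BJ)/def2-SVP in the gas phase that comes to 27.9 kcal/mol. For the thermal step, going from electronic energy to enthalpy at B3LYP-D3(BJ)/def2-SVP in the gas phase moves the barrier, counted from the separated molecules, by 0.6 kcal/mol, which counts as about the same; the result is a barrier in enthalpy above the separated molecules at ωB97M-V/def2-TZVP//B3LYP-D3(BJ)/def2-SVP in the gas phase that comes to 27.2 kcal/mol.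

And the free energy? In this case going from electronic energy to free energy (harmonic, 1 atm) at B3LYP-D3(BJ)/def2-SVP in the gas phase raises the barrier, counted from the separated molecules, by 14.5 kcal/mol. The computed value is a barrier in free energy (harmonic, 1 atm) above the separated molecules at ωB97M-V/def2-TZVP//B3LYP-D3(BJ)/def2-SVP in the gas phase that comes to 41.1 kcal/mol.

How are the softest vibrations to be handled? In the treatment after Grimme, the entropy of each vibration is placed between that of a harmonic oscillator and that of a free rotor, closer to the rotor the softer the vibration is, while zero-point energy and enthalpy stay harmonic. With it, going from electronic energy to free energy (low modes after Grimme, 1 atm) at B3LYP-D3(BJ)/def2-SVP in the gas phase raises the barrier, counted from the separated molecules, by 15.3 kcal/mol, and one obtains a barrier in free energy (low modes after Grimme, 1 atm) above the separated molecules at ωB97M-V/def2-TZVP//B3LYP-D3(BJ)/def2-SVP in the gas phase that comes to 41.9 kcal/mol.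

Which standard state is meant? With the harmonic entropies the other standard state yields a barrier in free energy (harmonic, 1 M) above the separated molecules at ωB97M-V/def2-TZVP//B3LYP-D3(BJ)/def2-SVP in the gas phase that comes to 39.2 kcal/mol. With both changes made, the same saddle point has a barrier in free energy (low modes after Grimme, 1 M) above the separated molecules at ωB97M-V/def2-TZVP//B3LYP-D3(BJ)/def2-SVP in the gas phase that comes to 40.0 kcal/mol.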